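`C[C:2](C)=[O+:5][O-:1].Fc1cccc(C[SH:7])c1`

On the left-hand side, two methyl groups sit on C2 of `C[C:2](C)=[O+:5][O-:1]`; that carbon is double-bonded to O5, which carries the positive formal charge and is joined to O1, which carries the negative one. In the other molecule, `Fc1cccc(C[SH:7])c1`, S7 bears H7 and a methylene group, and that methylene group links it to a benzene ring with a fluorine in the meta position. The whole step as drawn is `C[C:2](C)=[O+:5][O-:1].Fc1cccc(C[SH:7])c1>>C[C:2](C)([O:5][OH:1])[S:7]Cc1cccc(F)c1`. As drawn, from left to right, this step is an addition of the S-H bond of a single thiol molecule across a carbonyl oxide, computed in the gas phase.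

The right-hand side holds one neutral molecule, `C[C:2](C)([O:5][OH:1])[S:7]Cc1cccc(F)c1`, which contains every atom of both reactants. Two bonds are new on this side. C2-S7 forms, and this joins the sulfur of the thiol to the carbon that bears the two methyl groups. O1-H7 forms at the oxygen that carried the negative charge. One bond is gone: S7-H7 breaks, and H7 passes from S7 to O1. C2-O5 drops to a single bond, and O5 loses its positive formal charge. C2 now carries four single bonds, to the two methyl carbons, to O5 and to S7. S7 has two carbon neighbours, C2 and the methylene carbon.

One set of geometries, optimised at B3LYP-D3(BJ)/def2-SVP, serves both levels; the comparison is of electronic energies in the gas phase; reaction energies are differences between the separate, relaxed molecules of the two sides. From B3LYP/def2-SVP to B3LYP-D3(BJ)/def2-SVP this step's reaction energy goes from -33.6 kcal/mol to -42.0 kcal/mol: the reaction energy shifts by -8.4 kcal/mol. For this class (92 counted steps), the shift has its median at -8.5 kcal/mol; -9.9 kcal/mol to -7.4 kcal/mol holds eight of ten; this step, one of those counted, lies inside that span. As to a further step of the class, take 8.5 kcal/mol off the value at B3LYP/def2-SVP, and the result estimates that step's reaction energy at B3LYP-D3(BJ)/def2-SVP; 1.4 kcal/mol is the margin (how far that span reaches from its median); the margin tells how well the one level can stand in for the other in this class, not how accurate either is. Worked on this step, -33.6 kcal/mol less 8.5 kcal/mol makes -42.1 kcal/mol; at B3LYP-D3(BJ)/def2-SVP the calculation gives -42.0 kcal/mol, 0.1 kcal/mol away, inside the margin; taken over unchanged, the value at B3LYP/def2-SVP would lie 8.4 kcal/mol from the one at B3LYP-D3(BJ)/def2-SVP.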